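`[CH:4]#[N+:7][CH2-:8].C[C:3](C)=[N:6]CC#N>>C[C:3]1(C)[CH:4]=[N:7][CH2:8][N:6]1CC#N`

`[CH:4]#[N+:7][CH2-:8].C[C:3](C)=[N:6]C(F)(F)F>>C[C:3]1(C)[CH:4]=[N:7][CH2:8][N:6]1C(F)(F)F`

The two reactions shown share their class: either one, taken from left to right as drawn, is a 1,3-dipolar cycloaddition of a nitrile ylide to an imine.

Same in both reactions: the left-hand side is two molecules, the nitrile ylide and an imine. The ylide runs C4, N7, C8: C4 is the terminal carbon with one hydrogen, triple-bonded to N7, which carries the formal plus charge, and C8 is a methylene end with the formal minus charge. The imine has two methyl groups on C3, and C3 is double-bonded to N6. The right-hand side is one molecule with a five-membered ring of three carbons and two nitrogens. Round the ring it goes C3, C4, N7, C8, N6. New on the right: C4-C3 forms and C8-N6 forms. The C3-N6 double bond drops to a single bond. The triple bond of the ylide is a carbon-nitrogen double bond on the right, and the formal charges are gone. The one changed group sits on N6 on both sides, directly on an atom whose bonds change. The cyanomethyl member has a methylene there, bonded to N6 and bearing the cyano group. The trifluoromethyl member has one carbon there, bonded to N6 and bearing three fluorines.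

Only the medium changes; the reaction energies stay electronic and at B3LYP-D3(BJ)/def2-SVP; the structures of reactants and products were optimised once, in the gas phase, and both media use them; one definition serves both members: right-hand side less left-hand side, taken between the separate, relaxed molecules of the two sides; reaction energies are ranked with their signs, the more negative being the lower, and not ranked at 1.0 kcal/mol or less apart.

The cyanomethyl member's reaction energy in the gas phase amounts to -60.6 kcal/mol, the trifluoromethyl member's to -63.1 kcal/mol: a difference of 2.5 kcal/mol, and the trifluoromethyl member lies lower.

The reaction energies in a conductor-like polarizable continuum model of toluene are -59.6 kcal/mol (the cyanomethyl member) and -61.5 kcal/mol (the trifluoromethyl member); the trifluoromethyl member's reaction energy is the lower of the two, by 1.9 kcal/mol.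

The difference, the trifluoromethyl member's reaction energy less the cyanomethyl member's, is what a formal exchange would cost or give: the trifluoromethyl member's reaction forwards together with the cyanomethyl member's backwards.

The shifts from the gas phase to the conductor-like model of toluene are +1.0 kcal/mol (the cyanomethyl member) and +1.6 kcal/mol (the trifluoromethyl member); with its sign, the difference is -2.5 kcal/mol before and -1.9 kcal/mol after the change, 0.6 kcal/mol apart.

From 41 reactions of this class 41 pairs were formed and counted: the median shift of a reaction energy is 0.9 kcal/mol in size, the median change of a difference 0.2 kcal/mol; eight in ten differences change by 0.3 kcal/mol or less; for the 35 pairs that can be ranked in the gas phase, the ranking in the conductor-like model of toluene is the same in 35, reversed in none and too close to call in none; this pair is part of that count.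

Looking ahead to the next pair of this class, carry the difference in the gas phase over unchanged; eight times out of ten the difference in the conductor-like model of toluene lies within 0.3 kcal/mol of that; of the 35 ranked pairs the ranking survives in 35; the 0.2 kcal/mol of a difference compares with 0.9 kcal/mol for a reaction energy on its own: at least double; what is measured is the change of medium, not the error of the continuum model.

For this pair the rule is off by 0.6 kcal/mol, a miss outside the 0.3 kcal/mol that covers eight pairs in ten; the trifluoromethyl member stays the lower member, in the gas phase and in the conductor-like model of toluene.

How often such an estimate holds was counted on some computed cases of the class; for further cases it may hold less often.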